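In `Fc1cccc([NH2+:1][BH3-:3])c1.C1CC1[N:4]=[CH2:2]>>Fc1cccc([NH:1][BH2:3])c1.C1CC1[NH:4][CH3:2]`, a meta-fluorophenyl ring and two hydrogens, H1 among them, sit on N1, and three hydrogens, H3 among them, sit on B3. On the other partner, a cyclopropyl ring sits on N4, and N4 is doubly bonded to the methylene end C2. The step drawn here, read from left to right, is a transfer of two hydrogens from an amine borane to an imine. H1-N4 and H3-C2 form, H1-N1 and B3-H3 break, and C2-N4 drops to a single bond.

The forecaster reasoned that the fluorinated ring would make H1 more acidic and H3 less hydridic, and it judged that the two effects would cancel. The forecaster expected a cost because both bonds to hydrogen should be substantially broken before the new ones are well formed. The forecaster thought the open methylene end should take the hydride easily. The forecaster reasoned that reducing the carbon-nitrogen double bond should release energy. The forecaster expected conjugation with the ring to favour the boron-nitrogen product, and it assumed that loss of the adduct would cost little. Overall, the step should run downhill.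

How high is the saddle point? Unless something else is named, an energy here is an electronic energy at ωB97M-V/def2-TZVP on geometries from B3LYP-D3(BJ)/def2-SVP in the gas phase and a barrier is counted from the separated molecules. The calculation gives a barrier of 10.1 kcal/mol at ωB97M-V/def2-TZVP//B3LYP-D3(BJ)/def2-SVP in the gas phase, in electronic energy, above the separated molecules. The blind forecast of 22.0 kcal/mol for the barrier in electronic energy above the separated molecules at ωB97M-V/def2-TZVP//B3LYP-D3(BJ)/def2-SVP in the gas phase turned out 11.9 kcal/mol too high.

That figure is one of several for the same saddle point. Zero-point energy comes first, with a barrier of 8.2 kcal/mol at ωB97M-V/def2-TZVP//B3LYP-D3(BJ)/def2-SVP in the gas phase, in electronic energy with zero-point energy, above the separated molecules. Enthalpy comes next, with a barrier of 7.7 kcal/mol at ωB97M-V/def2-TZVP//B3LYP-D3(BJ)/def2-SVP in the gas phase, in enthalpy, above the separated molecules.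

The free energy of activation is the difference in Gibbs free energy between the saddle point and the separated reactants at a chosen temperature and standard state. Its harmonic form yields a barrier of 21.0 kcal/mol at ωB97M-V/def2-TZVP//B3LYP-D3(BJ)/def2-SVP in the gas phase, in free energy (harmonic, 1 atm), above the separated molecules. Treating the low modes after Grimme yields a barrier of 21.9 kcal/mol at ωB97M-V/def2-TZVP//B3LYP-D3(BJ)/def2-SVP in the gas phase, in free energy (low modes after Grimme, 1 atm), above the separated molecules. The other standard state brings a barrier of 19.1 kcal/mol at ωB97M-V/def2-TZVP//B3LYP-D3(BJ)/def2-SVP in the gas phase, in free energy (harmonic, 1 M), above the separated molecules. With both changes in place, the step shows a barrier of 20.0 kcal/mol at ωB97M-V/def2-TZVP//B3LYP-D3(BJ)/def2-SVP in the gas phase, in free energy (low modes after Grimme, 1 M), above the separated molecules.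

The level of theory is the next thing to vary. One set of structures, the saddle point and the minima on both sides as optimised at B3LYP-D3(BJ)/def2-SVP, gives a barrier in electronic energy above the separated molecules in the gas phase of 2.1 kcal/mol at B3LYP-D3(BJ)/def2-SVP, 13.4 kcal/mol at B3LYP/6-31G(d), 9.3 kcal/mol at M06-2X/def2-TZVP, 7.3 kcal/mol at ωB97X-D/6-311+G(d,p) and 10.1 kcal/mol at ωB97M-V/def2-TZVP. Measured from the geometry's own level, the first shift is this: going from B3LYP-D3(BJ)/def2-SVP to B3LYP/6-31G(d)//B3LYP-D3(BJ)/def2-SVP, in electronic energy in the gas phase, raises the barrier, counted from the separated molecules, by 11.3 kcal/mol. Two others stand beside it: going from B3LYP-D3(BJ)/def2-SVP to M06-2X/def2-TZVP//B3LYP-D3(BJ)/def2-SVP, in electronic energy in the gas phase, raises the barrier, counted from the separated molecules, by 7.2 kcal/mol, and going from B3LYP-D3(BJ)/def2-SVP to ωB97X-D/6-311+G(d,p)//B3LYP-D3(BJ)/def2-SVP, in electronic energy in the gas phase, raises the barrier, counted from the separated molecules, by 5.2 kcal/mol.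

The path then ends in the products. The step has a -27.3 kcal/mol reaction energy at ωB97M-V/def2-TZVP//B3LYP-D3(BJ)/def2-SVP in the gas phase, in electronic energy, between the minima at the two ends of the path. The same path shows a -26.2 kcal/mol reaction energy at B3LYP-D3(BJ)/def2-SVP in the gas phase, in electronic energy, between the minima at the two ends of the path. The two sides also show a -33.9 kcal/mol reaction energy at ωB97M-V/def2-TZVP//B3LYP-D3(BJ)/def2-SVP in the gas phase, in electronic energy, between the separate, relaxed molecules of the two sides. As for the energy of the whole step, the blind forecast of -18.0 kcal/mol for the reaction energy in electronic energy between the separate, relaxed molecules of the two sides at ωB97M-V/def2-TZVP//B3LYP-D3(BJ)/def2-SVP in the gas phase turned out 15.9 kcal/mol too high.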